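A: Start with the drawn ring, `C[C:7]1=[CH:5][C@@H:4](OC(F)(F)F)[O:6]1`. C4 carries one hydrogen and the trifluoromethoxy group, C5 carries one hydrogen, C7 carries the methyl group, and O6 bridges C4 and C7.

B: A four-membered ring with one ring double bond, C7 to C5. What does it become?

A: The whole step as drawn is `C[C:7]1=[CH:5][C@@H:4](OC(F)(F)F)[O:6]1>>C[C:7](/[CH:5]=[CH:4]/OC(F)(F)F)=[O:6]`.

B: Name it, then list the bonds.

A: As drawn, from left to right, this step is a four-electron ring opening of a 2H-oxete. O6-C4 breaks, and no new bond forms between separate atoms. O6-C7 rises to a double bond, C5-C4 rises to a double bond, and C7-C5 drops to a single bond.

B: The trifluoromethoxy group stands on the very carbon that loses O6, and the methyl group stands on the carbon that keeps it. Let us fix our terms for the bonds.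

A: Bond orders are Wiberg bond orders in the IAO basis and charges are IAO charges, at B3LYP-D3(BJ)/def2-SVP.

B: How stretched is the breaking bond at the saddle point, and how far has it gone?

A: The ring starts with an O6-C4 distance of 1.46 Å at the reactant end of the path, and the optimised saddle point has an O6-C4 distance of 1.96 Å at the transition state. There the calculation finds a bond order of 0.48 for O6-C4. O6-C4 has covered 50% of the way to its product bond order.

B: And the three bonds that only change order?

A: The saddle point has a bond order of 1.36 for O6-C7, a bond order of 1.23 for C5-C4 and a bond order of 1.45 for C7-C5.

B: Does O6 take up electrons as it lets go of C4?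

A: O6 carries -0.39 e on O6 at the reactant end of the path and -0.45 e on O6 at the transition state. C4 carries 0.28 e on C4 at the reactant end of the path and 0.24 e on C4 at the transition state.

B: Where does the saddle point lie between the two ends, and is anything else on the path?

A: The saddle point is central, and the path has a single stage.

B: Now the height of the climb.

A: Unless something else is named, an energy here is an electronic energy at PBE0-D3(BJ)/def2-TZVP on geometries from B3LYP-D3(BJ)/def2-SVP in the gas phase, and a barrier is counted from the reactant at its lowest located minimum. On that footing the step has a barrier in electronic energy above the reactant at its lowest located minimum at PBE0-D3(BJ)/def2-TZVP//B3LYP-D3(BJ)/def2-SVP in the gas phase that comes to 19.6 kcal/mol.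

B: Does a polar solvent continuum move it?

A: Going from the gas phase to the SMD (solvation model based on density) continuum model of acetonitrile at B3LYP-D3(BJ)/def2-SVP, in electronic energy, moves the barrier, counted from the reactant at its lowest located minimum, by 0.3 kcal/mol, which counts as about the same.

B: And where does the step end?

A: The open chain closes the step with a reaction energy of -22.0 kcal/mol in electronic energy between the separate, relaxed molecules of the two sides at PBE0-D3(BJ)/def2-TZVP//B3LYP-D3(BJ)/def2-SVP in the gas phase.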